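Question: how high is the barrier of the step `C[N:5](C)[C:3]1(O)N=N[C:4](=O)[O:9]1>>C[N:5](C)[C:4](=O)/N=N\[C:3](O)=[O:9]`, and by how much does the number move when the level changes while the structures stay as they are?

The bonds change in a ring of four atoms at the saddle point, made up of N5, C3, O9 and C4. In the reactant `C[N:5](C)[C:3]1(O)N=N[C:4](=O)[O:9]1` the dimethylamino nitrogen N5 stands on C3, which also carries a hydroxyl group and the ring oxygen O9. O9 links C3 to the carbonyl carbon C4, and the azo unit links the same two carbons on the other side. In this step N5-C3 breaks and N5-C4 forms, so the dimethylamino group moves from one carbon to the other. In the same step C4-O9 breaks, which opens the heterocycle, and C3-O9 rises to a double bond. The product `C[N:5](C)[C:4](=O)/N=N\[C:3](O)=[O:9]` is an open chain with an amide group at C4 and a carboxylic acid group at C3, joined through the azo unit.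

What does this exchange of bonds cost, and how does the answer depend on the level that is asked? The convention comes in at this point: unless something else is named, an energy here is an electronic energy at B3LYP-D3(BJ)/def2-SVP in the gas phase, and a barrier is counted from the minimum at the reactant end of the path. That level is also the one at which the saddle point and the minima on both sides were optimised; every other level is a single point on those structures.

For the climb to the saddle point the calculation gives a barrier of 41.6 kcal/mol in electronic energy above the minimum at the reactant end of the path at B3LYP-D3(BJ)/def2-SVP in the gas phase. With the dispersion term left out, it gives a barrier of 43.7 kcal/mol in electronic energy above the minimum at the reactant end of the path at B3LYP/def2-SVP//B3LYP-D3(BJ)/def2-SVP in the gas phase. The next level yields a barrier of 44.9 kcal/mol in electronic energy above the minimum at the reactant end of the path at M06-2X/def2-TZVP//B3LYP-D3(BJ)/def2-SVP in the gas phase. The remaining one yields a barrier of 42.9 kcal/mol in electronic energy above the minimum at the reactant end of the path at ωB97M-V/def2-TZVP//B3LYP-D3(BJ)/def2-SVP in the gas phase.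

Where does the product end of the path lie against the reactant end? At the geometry's own level the calculation gives a reaction energy of -4.2 kcal/mol in electronic energy between the minima at the two ends of the path at B3LYP-D3(BJ)/def2-SVP in the gas phase. The dispersion-free single points give a reaction energy of -3.8 kcal/mol in electronic energy between the minima at the two ends of the path at B3LYP/def2-SVP//B3LYP-D3(BJ)/def2-SVP in the gas phase. Then come a reaction energy of 2.1 kcal/mol in electronic energy between the minima at the two ends of the path at M06-2X/def2-TZVP//B3LYP-D3(BJ)/def2-SVP in the gas phase and a reaction energy of 1.9 kcal/mol in electronic energy between the minima at the two ends of the path at ωB97M-V/def2-TZVP//B3LYP-D3(BJ)/def2-SVP in the gas phase.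

Now the shifts of the barrier against the geometry's own level, in the same order. According to the calculation, at B3LYP-D3(BJ)/def2-SVP, in electronic energy, the D3(BJ) dispersion term lowers the barrier, counted from the minimum at the reactant end of the path, by 2.1 kcal/mol. Next, going from B3LYP-D3(BJ)/def2-SVP to M06-2X/def2-TZVP//B3LYP-D3(BJ)/def2-SVP, in electronic energy in the gas phase, raises the barrier, counted from the minimum at the reactant end of the path, by 3.3 kcal/mol. Finally, going from B3LYP-D3(BJ)/def2-SVP to ωB97M-V/def2-TZVP//B3LYP-D3(BJ)/def2-SVP, in electronic energy in the gas phase, raises the barrier, counted from the minimum at the reactant end of the path, by 1.3 kcal/mol.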